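The forecaster thought at a first look that neither partner would be strongly activated. The forecaster had the drawings, the changing bonds, the method and the questions, and no number.

The reaction in question is `c1(c2c(n(cc1-c1nc(N)sc1)CC)cc(c(c2)F)N1CCN(C[C:7]#[CH:6])CC1)=O.C([N:2]=[N+:4]=[N-:8])c1ccc(cc1)F>>c12c(c(-c3csc(N)n3)cn(c1cc(c(F)c2)N1CCN(CC1)C[c:7]1[n:8][n:4][n:2](Cc2ccc(F)cc2)[cH:6]1)CC)=O`. Read left to right, the step is a cycloaddition of an azide to a terminal alkyne that gives the 1,4-triazole. Reading the labels, C6 is the terminal alkyne carbon and bears the hydrogen, while C7 is joined to the methylene on the piperazine nitrogen. In the azide, N2 bears the fluorobenzyl group, N4 is the central nitrogen and N8 is the terminal one. C6-N2 and C7-N8 are the new bonds. The product carries a five-membered triazole ring, and the quinolone and its aminothiazole are drawn unchanged on both sides.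

What barrier should this pair have? The forecaster reasoned that the methylene and piperazine amine would be only mildly electron-withdrawing by induction, with no conjugation to the triple bond. It judged that the azide would be of an ordinary alkyl type. The fluorophenyl ring behind its methylene should have little electronic effect. The quinolone and aminothiazole part should be too remote to affect the bonding directly. The forecaster expected the cost to come mostly from bending the azide and the alkyne. It reasoned that in the gas phase the partners would gain dispersion stabilisation from contacts with the amino group and the ring system. Some of that contact should be lost at the saddle point, and the forecaster concluded that this would push the barrier up a little.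

What should the forming bonds measure? The forecaster expected mild asynchrony. It reasoned that terminal C6 could approach more closely even though it would meet the substituted nitrogen N2. It thought that C7 would bend less readily with the propargylic group on it. C7-N8 should therefore be the longer of the two forming bonds.

How high is the barrier in the calculation? Both geometries and energies are those of a neural network potential, OrbMol v2. The potential was trained to match ωB97M-V with def2-TZVPD. Geometries and energies both carry a correction from a small network taught on similar steps at the potential's target DFT level. Gas-phase electronic energy is meant, counted from the two partners' complex. The calculation arrives at a 25.1 kcal/mol barrier. The blind guess of 24.0 kcal/mol for the barrier lies 1.1 kcal/mol under the calculated value. One arrangement and conformer of the partners was followed, and a lower one may exist.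

What energy separates the two sides of the step? The product side comes with a -70.1 kcal/mol reaction energy, between the path's two minima.

Now the bonds at the transition state. Bond orders (Wiberg) and charges stem from GFN2-xTB. Of the new bonds, the computation finds a bond order of 0.26 for C6-N2 at the saddle and a bond order of 0.27 for C7-N8. Within the alkyne and the azide there stand a bond order of 2.57 for C6-C7, a bond order of 1.46 for N2-N4 and a bond order of 2.08 for N4-N8.

What of the charge between the partners? The substrate has given up electron density at the transition state, and the fluorobenzyl azide has taken up electron density at the saddle point.

What remains is the lengths of the new bonds. The product has a C6-N2 length of 1.35 Å in the path's last minimum and C7-N8 measuring 1.36 Å in the path's last minimum. Next comes C6-N2 measuring 2.14 Å at the saddle. The forecast of 2.10 Å for C6-N2 is 0.04 Å shorter than the calculated value. Beside it stands C7-N8 measuring 2.14 Å at the transition state. The guess of 2.22 Å for C7-N8 is 0.08 Å longer than the calculated value.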